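Start with what is on the page: `CC(C)(C)OC[C:4]#[CH:5].C1CO[BH:7]O1>>CC(C)(C)OC/[CH:4]=[CH:5]/[B:7]1OCCO1`. On the alkyne, C5 is the end carbon and carries a hydrogen of its own. Its neighbour C4 carries a methylene group, and that methylene leads through an oxygen to a tert-butyl group. The other partner is a five-membered ring of one boron, two oxygens and two carbons. B7 is bonded to both ring oxygens and carries H7, the hydrogen that has to move.

Now compare the two sides of the drawing. C5-B7 and C4-H7 are the two bonds that form, and B7-H7 is the one that breaks. C5-C4 is a triple bond on the left and a double bond on the right. The ether end and the boron ring are drawn alike on both sides. As drawn, from left to right, this step is a hydroboration of an alkyne by a free monomeric borane, boron and hydrogen adding to one side over four centres.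

That leaves three plain questions. How high is the pass between the starting molecules and the product? What happens to that figure when the same structures are handed to other levels of theory? And where does the step end up?

Before I trust any figure for this step, I want to know how it was counted. Here, unless something else is named, barriers are counted from the separated molecules and given in electronic energy, in the gas phase, at ωB97M-V/def2-TZVP//B3LYP-D3(BJ)/def2-SVP. For this saddle point the calculation finds a barrier that comes to 31.3 kcal/mol above the separated molecules, in electronic energy at ωB97M-V/def2-TZVP//B3LYP-D3(BJ)/def2-SVP in the gas phase.

Now hold the structures fixed and swap just the way the energy is worked out. One set of structures, the saddle point and the minima on both sides as optimised at B3LYP-D3(BJ)/def2-SVP, gives a barrier in electronic energy above the separated molecules in the gas phase of 28.6 kcal/mol at B3LYP-D3(BJ)/def2-SVP, 30.7 kcal/mol at B3LYP-D3(BJ)/6-31G(d), 29.2 kcal/mol at M06-2X/6-31G(d), 26.8 kcal/mol at ωB97X-D/def2-SVP and 31.3 kcal/mol at ωB97M-V/def2-TZVP.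

I like to read each of these against the level that produced the geometries. Taking them one at a time, with B3LYP-D3(BJ)/def2-SVP as the reference, B3LYP-D3(BJ)/6-31G(d)//B3LYP-D3(BJ)/def2-SVP gives a barrier, counted from the separated molecules, that is 2.1 kcal/mol higher, in electronic energy in the gas phase. Going on down the line, with B3LYP-D3(BJ)/def2-SVP as the reference, M06-2X/6-31G(d)//B3LYP-D3(BJ)/def2-SVP moves the barrier, counted from the separated molecules, by no more than 0.6 kcal/mol, in electronic energy in the gas phase: the two values count as about the same. And for the last of the three, with B3LYP-D3(BJ)/def2-SVP as the reference, ωB97X-D/def2-SVP//B3LYP-D3(BJ)/def2-SVP gives a barrier, counted from the separated molecules, that is 1.8 kcal/mol lower, in electronic energy in the gas phase.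

Last comes the question of where the step leads. The step shows a -43.8 kcal/mol reaction energy between the minima at the two ends of the path, in electronic energy at B3LYP-D3(BJ)/def2-SVP in the gas phase. It also shows a -43.0 kcal/mol reaction energy between the minima at the two ends of the path, in electronic energy at ωB97M-V/def2-TZVP//B3LYP-D3(BJ)/def2-SVP in the gas phase.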